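In `COC(=O)C[S@@:1]([CH2:8][C:4](C)=[CH2:7])=[N:6]C(C)=O>>COC(=O)C[S:1][N:6](C(C)=O)[CH2:7][C:4](C)=[CH2:8]`, the bonds that have to be made and broken are C7-N6, which forms, and C8-S1, which breaks. As drawn, from left to right, this step is a [2,3] rearrangement of an allyl sulfilimine to an N-allyl sulfenamide. The reactant, `[CH2:7]=[C:4](C)[CH2:8][S@:1](CC(=O)OC)=[N:6]C(C)=O`, has a sulfur atom, S1, drawn with a defined configuration and carrying three neighbours. N6 is joined to it by a double bond and bears an acetyl group as its only other substituent. The second neighbour is a methylene group that carries the methyl ester. The third is C8, the methylene group of the allyl unit, which leads to C4. That atom bears a methyl group and a double bond to the terminal methylene carbon C7. In the product, `[CH2:8]=[C:4](C)[CH2:7][N:6]([S:1]CC(=O)OC)C(C)=O`, the allyl unit is attached through its other end: N6 is now a neutral amide nitrogen bearing C7, the acetyl group and S1, joined to it by a single bond. S1 now has two neighbours, N6 and the ester-bearing methylene group. C4-C8 rises to a double bond, which makes C8 the terminal methylene carbon, and C7-C4 drops to a single bond. On geometries from B3LYP-D3(BJ)/def2-SVP throughout: electronic energies in the gas phase, with barriers from the reactant at its lowest located minimum. This step's barrier is 25.5 kcal/mol at M06-2X/def2-TZVP and 26.7 kcal/mol at ωB97M-V/def2-TZVP: it moves by +1.2 kcal/mol. The median move among 70 steps of its class computed alike is +1.3 kcal/mol; eight of ten are found in the span from +0.8 kcal/mol to +1.7 kcal/mol: this step lies inside that span. For a next step of this class computed alike, add the class's median to its barrier at M06-2X/def2-TZVP and allow 0.5 kcal/mol either way for the barrier at ωB97M-V/def2-TZVP: eight of ten or more of the steps counted came within the allowance. On this step itself the barrier at M06-2X/def2-TZVP lies 1.2 kcal/mol from the one at ωB97M-V/def2-TZVP; the median added brings it to 26.8 kcal/mol, 0.1 kcal/mol away: within the allowance. The 70 steps counted include this step.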